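The question is this: how high is the barrier of the step below at each of five levels of theory, and how far does the number differ from level to level?

One reactant, `N#CC[C:3]#[N+:1][S-:9]`, carries a cyanomethyl group on C3, and C3 is joined through a drawn triple bond to N1, which bears a formal positive charge and is bonded to S9, which bears a formal negative charge. The other reactant, `C/[N:5]=[CH:4]/CCC#N`, has a methyl group on N5 and a cyanoethyl chain and one hydrogen on C4, with a double bond between C4 and N5. The step as drawn is `N#CC[C:3]#[N+:1][S-:9].C/[N:5]=[CH:4]/CCC#N>>C[N:5]1[S:9][N:1]=[C:3](CC#N)[C@@H:4]1CCC#N`. As drawn, from left to right, this step is a 1,3-dipolar cycloaddition of a nitrile sulfide to an imine. This way round is computed here as a rival to the other one; whether partners of these two kinds take it in an experiment is not said here.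

Two bonds form, C3-C4 and S9-N5. C4-N5 drops to a single bond, and C3-N1 is drawn triple on the left and double on the right. The product as drawn holds a five-membered ring. The methyl group on N5, the cyanomethyl group on C3 and the cyanoethyl chain on C4 all stay in place in the product.

The saddle point and the minima on both sides were optimised at B3LYP-D3(BJ)/def2-SVP, and every other level here is a single point on those geometries. What does each other level do to the barrier? How high does the barrier stand at each of them? What reaction energy goes with each level?

Barriers are counted from the separated molecules; unless something else is named they are given in electronic energy, in the gas phase, at B3LYP-D3(BJ)/def2-SVP. Taking the other levels one at a time, set against B3LYP-D3(BJ)/def2-SVP, B3LYP/def2-SVP//B3LYP-D3(BJ)/def2-SVP raises the barrier, counted from the separated molecules, by 12.3 kcal/mol, both in electronic energy in the gas phase. Turning to another basis set, set against B3LYP-D3(BJ)/def2-SVP, B3LYP-D3(BJ)/6-31G(d)//B3LYP-D3(BJ)/def2-SVP moves the barrier, counted from the separated molecules, by 0.1 kcal/mol, which counts as about the same, both in electronic energy in the gas phase. On that basis set with another functional, set against B3LYP-D3(BJ)/def2-SVP, M06-2X/6-31G(d)//B3LYP-D3(BJ)/def2-SVP raises the barrier, counted from the separated molecules, by 4.9 kcal/mol, both in electronic energy in the gas phase. With a further functional on a further basis set, set against B3LYP-D3(BJ)/def2-SVP, PBE0-D3(BJ)/def2-TZVP//B3LYP-D3(BJ)/def2-SVP raises the barrier, counted from the separated molecules, by 1.9 kcal/mol, both in electronic energy in the gas phase.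

Now the barriers themselves, in the same order of levels. With the saddle point and the minima on both sides kept as optimised at B3LYP-D3(BJ)/def2-SVP, the barrier in electronic energy above the separated molecules in the gas phase comes to 7.0 kcal/mol at B3LYP-D3(BJ)/def2-SVP, 19.3 kcal/mol at B3LYP/def2-SVP, 7.1 kcal/mol at B3LYP-D3(BJ)/6-31G(d), 11.9 kcal/mol at M06-2X/6-31G(d) and 8.9 kcal/mol at PBE0-D3(BJ)/def2-TZVP.

Now the two ends of the step. From the two reactants to `CN1SN=C(CC#N)[C@@H]1CCC#N`, the calculation gives a reaction energy of -34.9 kcal/mol in electronic energy between the separate, relaxed molecules of the two sides at B3LYP-D3(BJ)/def2-SVP in the gas phase. Next comes a reaction energy of -24.3 kcal/mol in electronic energy between the separate, relaxed molecules of the two sides at B3LYP/def2-SVP//B3LYP-D3(BJ)/def2-SVP in the gas phase. Beside it stands a reaction energy of -35.3 kcal/mol in electronic energy between the separate, relaxed molecules of the two sides at B3LYP-D3(BJ)/6-31G(d)//B3LYP-D3(BJ)/def2-SVP in the gas phase. Then comes a reaction energy of -39.9 kcal/mol in electronic energy between the separate, relaxed molecules of the two sides at M06-2X/6-31G(d)//B3LYP-D3(BJ)/def2-SVP in the gas phase. The remaining level gives a reaction energy of -43.4 kcal/mol in electronic energy between the separate, relaxed molecules of the two sides at PBE0-D3(BJ)/def2-TZVP//B3LYP-D3(BJ)/def2-SVP in the gas phase.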